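What is the barrier of the ring cleavage `[H]/N=[C:1]1\[C:4](=O)[CH2:6][CH2:7]1>>O=[C:4]=[CH2:6].N=[C:1]=[CH2:7]`, and what margin belongs on a further step of its class? The bonds change in a ring of four reacting atoms at the saddle point, all of them carbon. The bonds that change in this step: two carbon-carbon bonds break and two carbon-carbon single bonds become double bonds; the members of its class, steps that start from one molecule, drawn from two public data sets and recomputed here, share this pattern. The sorting looks at the changing bonds and at which of them share an atom, at nothing beyond in the molecule; the members hold up to 10 non-hydrogen atoms. The reactant is one neutral molecule built on a four-membered carbocycle, whose ring runs from C1 to C4 to C6 to C7 and closes back on C1. C1 carries an exocyclic double bond to an imine nitrogen, and that nitrogen bears one hydrogen. C4, the ring neighbour of C1, carries an exocyclic double bond to a carbonyl oxygen. C6 and C7 are methylene carbons, each with two hydrogens. Of the four ring bonds, C4-C1 and C6-C7 share no atom. C6-C7 breaks and C4-C1 breaks, and the one molecule becomes two. C6-C4 rises to a double bond, and C7-C1 rises to a double bond. C4 now bears two double bonds, one to oxygen and one to C6: this is the ketene `C=C=O`. C1 now bears two double bonds, one to nitrogen and one to C7: this is the ketenimine `C=C=N`. Both barriers count from the minimum at the reactant end of the path, at B3LYP-D3(BJ)/def2-SVP, with geometries and harmonic frequencies of that level, as an ideal gas at 298.15 K and 1 atm; in this class one molecule passes through the saddle point. From electronic to Gibbs free energy a barrier adds three changes: zero-point energy, thermal enthalpy, and entropy times minus the temperature. -3.5 kcal/mol: that is the correction of this step, whose barrier is 62.7 kcal/mol in electronic energy and 59.2 kcal/mol in free energy. The entropy term alone comes to -0.6 kcal/mol: a single molecule keeps its translation and nearly all its rotation on the way to the saddle point. -3.3 kcal/mol is the median correction over 63 of the class's steps, and -5.0 kcal/mol to -1.7 kcal/mol holds four in five of them; the step told here lies inside that range. To estimate a further step of this class, take 3.3 kcal/mol off its electronic barrier and expect to be within 1.7 kcal/mol, as for at least four in five counted steps. What the median correction gives here, 59.4 kcal/mol, misses the computed 59.2 kcal/mol by 0.2 kcal/mol: inside the margin.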